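Two new bonds have to be made in `c1csc([C:3]#[N+:6][O-:8])c1.FC(F)(F)[CH:9]=[CH2:7]>>FC(F)(F)[C@H:9]1[O:8][N:6]=[C:3](c2cccs2)[CH2:7]1`: C3-C7 and O8-C9. Among the drawn bonds, none breaks outright. C3 carries the sulfur ring and is joined to N6 by a triple bond, N6 bears a formal plus charge, and O8 bears a formal minus charge. In the product, C3-N6 is drawn as a double bond and both formal charges are gone. On the other partner, C9 carries the trifluoromethyl group and C7 is a methylene end. C7-C9 drops to a single bond. The product holds a ring of five atoms: C3, N6, O8, C9 and C7.

As drawn, from left to right, this step is a 1,3-dipolar cycloaddition of a nitrile oxide to an alkene.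

How high is the saddle point between these two ends, and is that height one number or several? Heights need a convention: unless the sentence names something else, read every energy as electronic energy at ωB97M-V/def2-TZVP on geometries from B3LYP-D3(BJ)/def2-SVP in the gas phase and every barrier as measured from the separated molecules. The calculation gives the step a barrier of 12.2 kcal/mol above the separated molecules, in electronic energy at ωB97M-V/def2-TZVP//B3LYP-D3(BJ)/def2-SVP in the gas phase.

Where else can the count begin? The reactant end of the path is a minimum of its own, the complex of the two partners. The same saddle point then has a barrier of 16.8 kcal/mol above the complex of the two partners, in electronic energy at ωB97M-V/def2-TZVP//B3LYP-D3(BJ)/def2-SVP in the gas phase.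

How far apart do these two zeros lie when the energies come from the level of the geometries? Counted from the complex of the two partners the barrier in electronic energy at B3LYP-D3(BJ)/def2-SVP in the gas phase is 6.6 kcal/mol higher than counted from the separated molecules. The depth of the complex is no sharp number here: in a double-zeta basis close partners borrow each other's basis functions, and that lowers both the complex and the transition state by a few kcal/mol against the separated molecules.

Now keep every structure as it stands and change the method behind the energy. What does each level give? Keeping the structures of the saddle point and of the minima on both sides as B3LYP-D3(BJ)/def2-SVP gave them, the barrier in electronic energy above the separated molecules in the gas phase is 8.1 kcal/mol at B3LYP-D3(BJ)/def2-SVP, 13.0 kcal/mol at B3LYP/6-31G(d), 10.9 kcal/mol at B3LYP-D3(BJ)/def2-TZVP, 11.8 kcal/mol at ωB97X-D/def2-SVP and 12.2 kcal/mol at ωB97M-V/def2-TZVP.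

How far does each one move from the level that made the geometries? Taken one at a time, in electronic energy in the gas phase, the change from B3LYP-D3(BJ)/def2-SVP to B3LYP/6-31G(d)//B3LYP-D3(BJ)/def2-SVP raises the barrier, counted from the separated molecules, by 4.9 kcal/mol. Next, in electronic energy in the gas phase, the change from B3LYP-D3(BJ)/def2-SVP to B3LYP-D3(BJ)/def2-TZVP//B3LYP-D3(BJ)/def2-SVP raises the barrier, counted from the separated molecules, by 2.8 kcal/mol. The third comparison completes the set: in electronic energy in the gas phase, the change from B3LYP-D3(BJ)/def2-SVP to ωB97X-D/def2-SVP//B3LYP-D3(BJ)/def2-SVP raises the barrier, counted from the separated molecules, by 3.7 kcal/mol.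

Where does the step lead once the ring is closed? The step has a reaction energy that comes to -47.3 kcal/mol between the minima at the two ends of the path, in electronic energy at ωB97M-V/def2-TZVP//B3LYP-D3(BJ)/def2-SVP in the gas phase. The same path has a reaction energy that comes to -38.2 kcal/mol between the minima at the two ends of the path, in electronic energy at B3LYP-D3(BJ)/def2-SVP in the gas phase.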